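Let us start with what is on the board. On the left we have `Fc1c(F)c(F)c([C:2]([CH:4]=[C:1]=[O:9])=[O:10])c(F)c1F`: C2 carries the pentafluorophenyl group and the acyl oxygen O10, C4 sits between C2 and C1 with one hydrogen on it, and C1 is the ketene carbon, with O9 attached. On the right we have `C[C:6]#[CH:8]`: C6 bears the methyl group and C8 bears a hydrogen. We read O10 and C1 as the two ends of a four-atom stretch, and C6 and C8 as the two carbons that can bridge those ends. That gives us a fork with two orientations of the alkyne. Either way the product has a six-membered ring.

On the substituted carbon at ketene carbon path, C1-C6 and O10-C8 form, and the methyl group ends up on the ring carbon joined to C1, giving `C[c:6]1[cH:8][o:10][c:2](-c2c(F)c(F)c(F)c(F)c2F)[cH:4][c:1]1=[O:9]`. On the substituted carbon at acyl oxygen path, C1-C8 and O10-C6 form, and the methyl group ends up on the ring carbon joined to O10, giving `C[c:6]1[cH:8][c:1](=[O:9])[cH:4][c:2](-c2c(F)c(F)c(F)c(F)c2F)[o:10]1`. The rest of the rewiring is shared. C6-C8 goes from a triple bond to a double bond, C2-C4 rises to a double bond, and O10-C2 and C4-C1 each drop to a single bond.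

Now, what would one guess from these structures alone? The forecaster reasoned that the pentafluorophenyl group would pull density out of the conjugated system. It reasoned that C1 would be the electrophilic end. The forecaster thought that the methyl group would polarize the triple bond toward nucleophilic character at C8 and positive charge at C6. The forecaster expected that C1-C8 would pair the two matched carbons, and it argued that O10 should then capture the carbon bearing the methyl group. It reasoned, mistakenly, that this placement would also keep the methyl group away from the end of the forming ring bearing the pentafluorophenyl group; in fact it is the other orientation that does so. The forecaster expected that the substituted carbon at acyl oxygen path would have the lower barrier, and it guessed a size for the gap.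

Before any energy goes on the board: barriers are counted from the separated molecules; unless something else is named they are given in electronic energy, in the gas phase, at ωB97M-V/def2-TZVP//B3LYP-D3(BJ)/def2-SVP. On the order of the two barriers, the blind forecast that the substituted carbon at acyl oxygen path would have the lower barrier holds: the barrier in electronic energy above the separated molecules at ωB97M-V/def2-TZVP//B3LYP-D3(BJ)/def2-SVP in the gas phase on the substituted carbon at ketene carbon path, 23.4 kcal/mol, is higher than that on the substituted carbon at acyl oxygen path, 18.2 kcal/mol. The blind forecast of 4.0 kcal/mol for the gap by which the substituted carbon at acyl oxygen path would lie below the other, both barriers taken in electronic energy above the separated molecules at ωB97M-V/def2-TZVP//B3LYP-D3(BJ)/def2-SVP in the gas phase, came out 1.2 kcal/mol too small, which counts as a hit.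

Now we walk each path to its saddle point, and we need one convention: the bond orders are of Wiberg's kind, in the IAO basis, at B3LYP-D3(BJ)/def2-SVP. How far have the new bonds come? We mark the pair on the ketene carbon orientation: C1-C6 stands at 33% of its change in bond order at the transition state of the substituted carbon at ketene carbon path, and O10-C8 stands at 17% of its change in bond order. On average the two forming bonds stand at 25% of their change in bond order. At the transition state of the substituted carbon at ketene carbon path, O10-C8 is less advanced than C1-C6.

Now we swap the two alkyne carbons: C1-C8 stands at 38% of its change in bond order at the transition state of the substituted carbon at acyl oxygen path, and O10-C6 stands at 10% of its change in bond order. On average the two forming bonds stand at 24% of their change in bond order. C1-C8 is further along than O10-C6 at the transition state of the substituted carbon at acyl oxygen path.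

Where do these saddle points sit along their paths? The transition state is early in both paths.

Setting the two barriers side by side, the substituted carbon at acyl oxygen path is favoured over the substituted carbon at ketene carbon path, of the paths computed: the barrier in electronic energy above the separated molecules at ωB97M-V/def2-TZVP//B3LYP-D3(BJ)/def2-SVP in the gas phase of the substituted carbon at acyl oxygen path lies 5.2 kcal/mol below that of the substituted carbon at ketene carbon path.

What sets the two saddle points apart? We ask about the overall extent of bond making, then about the balance between the two new bonds. The mean share of their change in bond order that the two forming bonds have made at the transition state of the substituted carbon at ketene carbon path, 25%, and that at the transition state of the substituted carbon at acyl oxygen path, 24%, are about the same. For the balance we take the synchronicity: the synchronicity at the transition state of the substituted carbon at ketene carbon path, 0.68, is larger than that at the transition state of the substituted carbon at acyl oxygen path, 0.41.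

Two more comparisons go up on the board. We compare the two products, drawn from the same starting molecules: the reaction energy in electronic energy between the separate, relaxed molecules of the two sides at ωB97M-V/def2-TZVP//B3LYP-D3(BJ)/def2-SVP in the gas phase on the substituted carbon at acyl oxygen path, -58.5 kcal/mol, is lower than that on the substituted carbon at ketene carbon path, -56.4 kcal/mol. The last line on the board is one more pair of barriers: the barrier in electronic energy above the separated molecules at B3LYP-D3(BJ)/def2-SVP in the gas phase on the substituted carbon at ketene carbon path, 15.6 kcal/mol, is higher than that on the substituted carbon at acyl oxygen path, 10.9 kcal/mol.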